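`O=[S:1]1(=O)[CH2:9][CH:4]=[C:7](c2ccc(Cl)cc2)[CH2:6]1`

Sulfur S1 carries two doubly bonded oxygens and two methylene carbons, C9 and C6. C4 carries one hydrogen. C7 carries a para-chlorophenyl group and no hydrogen, and it stands next to both C4 and C6. The reaction as drawn is `O=[S:1]1(=O)[CH2:9][CH:4]=[C:7](c2ccc(Cl)cc2)[CH2:6]1>>O=[S:1]=O.Clc1ccc([C:7]([CH:4]=[CH2:9])=[CH2:6])cc1`.

How are these atoms linked? C9 is bonded to C4, C4 is doubly bonded to C7, C7 is bonded to C6, and both methylene carbons are bonded to S1. The reactant is a five-membered ring of one sulfur and four carbons. The chlorine stands para to the point where the aryl ring is attached.

What has to come apart? On the right of the arrow, S1 stands with its two oxygens and no carbon, so C9-S1 breaks and C6-S1 breaks in the same step. The sulfur-oxygen bonds stay as drawn on both sides. Sulfur dioxide departs, and one molecule has become two.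

What becomes of the four carbons? They stay joined as one chain, C9 to C4 to C7 to C6. C9-C4 rises to a double bond. C7-C6 rises to a double bond. C4-C7 drops to a single bond. The result is a diene with two methylene ends, and the para-chlorophenyl group stays on C7, an inner carbon of that diene.

Do any other atoms take part? The aryl ring and its chlorine are drawn alike on both sides of the arrow. No atom bears a formal charge in the reactant or in either product. No two atoms that stood apart in the ring become bonded.

How high is the barrier to this step?

Energies are electronic, at B3LYP-D3(BJ)/def2-SVP; the barrier is counted from the minimum at the reactant end of the path; each number in a solvent rests on single points at the gas-phase geometries and is set against the gas phase; 0.5 kcal/mol or less counts as about the same. The calculation finds a barrier of 20.0 kcal/mol in the gas phase.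

For acetonitrile, the conductor-like model raises the barrier by 1.5 kcal/mol; SMD raises it by 1.7 kcal/mol. For toluene, the conductor-like model raises the barrier by 0.9 kcal/mol; SMD raises it by 1.0 kcal/mol. In the conductor-like model the barrier comes out 0.6 kcal/mol higher in acetonitrile than in toluene.

By charge is meant the IAO charge. The labelled atoms are, as drawn, the sulfur S1 and the carbons C4, C6, C7 and C9: C9-S1 breaks, C6-S1 breaks, C9-C4 rises to a double bond, C7-C6 rises to a double bond and C4-C7 drops to a single bond. The labelled atoms bear 0.62 e less charge, whatever its sign, at the transition state than at the reactant end of the path. In every 100 of the 7,221 steps computed alike whose labelled atoms bear over 0.10 e less charge, signs aside, at the transition state, acetonitrile in the conductor-like model lowers the barrier in 31, raises it in 32 and leaves it about the same in 37: this step belongs to the 32 with the higher barrier; in SMD acetonitrile raises this step's barrier. B3LYP-D3(BJ)/def2-SVP puts this step's gas-phase barrier too low: on the same geometries ωB97M-V/def2-TZVP gives 33.8 kcal/mol.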